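How close must two carbons come before this ring shuts, and what does the closure cost you? Look at the reaction as drawn: `[CH2:2]=[CH:8]CN(C(Nc1cnc(C#N)cn1)=O)c1c(cc(c(Cl)[c:6]1)OC[C@H]1OCCC1)N1CCCC1>>C1CCO[C@@H]1COc1cc(N2CCCC2)c2N(C[CH:8][CH2:2][c:6]2c1Cl)C(Nc1cnc(cn1)C#N)=O`. As drawn, the step is an attack of an aryl radical on an allyl group that makes a six-membered ring. Now read the atoms. C6 is the radical centre on the benzene ring; its neighbours are the carbon bearing chlorine and the carbon bearing the nitrogen that holds the allyl group. On that allyl group, C8 is the inner alkene carbon and C2 is the methylene end. Which bonds change? C2-C6 forms, joining the ring carbon to the methylene end. C2-C8 falls to a single bond, and in the product C8 carries the radical. The other groups stay as drawn.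

How close are C2 and C6 at the saddle point, and what has happened to C2-C8 there? The alkene in the computation returns C2-C8 of length 1.32 Å at the path's reactant end. Against that stand a C2-C6 distance of 2.37 Å at the saddle and a C2-C8 distance of 1.34 Å at the transition state. The new ring has C2-C6 at 1.51 Å at the path's end and a C2-C8 distance of 1.49 Å at the product end.

What does the closure cost? For that, note that the scale is gas-phase electronic energy, from the reactant-side minimum. Behind the energies and structures stands a neural network potential named OrbMol v2. The calculation puts the step at a barrier of 2.8 kcal/mol. And where does the step finish? The closure comes out at a reaction energy of -40.7 kcal/mol, from the first minimum to the last. One starting conformer lies behind the barrier. The potential approximates ωB97M-V with def2-TZVPD.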